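Question: for the addition of `[CH2:9]=[CH:8][CH:3]=[CH2:5]` to `CO[C:6]1=[CH:4]CCC1=O`, how high is the barrier, and how does the number depend on the level at which the energy is evaluated?

Answer: at the saddle point the reacting atoms C9, C8, C3, C5, C4 and C6 form a ring of six, and the approach is endo. The bookkeeping can be read from the labelled reaction `[CH2:9]=[CH:8][CH:3]=[CH2:5].CO[C:6]1=[CH:4]CCC1=O>>CO[C@:6]12C(=O)CC[C@H:4]1[CH2:5][CH:3]=[CH:8][CH2:9]2`. The diene `[CH2:9]=[CH:8][CH:3]=[CH2:5]` offers its two methylene ends, C9 and C5. The partner `CO[C:6]1=[CH:4]CCC1=O` offers the ring double bond between C6, which bears the methoxy group and stands next to the carbonyl carbon, and C4. Two bonds form: C9-C6 is a new bond, and C5-C4 is a new bond. Within the diene, C9-C8 drops to a single bond, C3-C5 drops to a single bond, and C8-C3 rises to a double bond. In the enone, C6-C4 drops to a single bond. The product `CO[C@@:6]12[CH2:9][CH:8]=[CH:3][CH2:5][C@@H:4]1CCC2=O` carries a new cyclohexene ring joined to the cyclopentanone along C6-C4.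

Now the energies, with their convention: the level is B3LYP-D3(BJ)/def2-SVP in the gas phase and the energies are given in electronic energy, unless something else is named; a barrier is counted from the separated molecules. How high is the climb at the level that gave the structures? The calculation finds a barrier of 12.0 kcal/mol in electronic energy above the separated molecules at B3LYP-D3(BJ)/def2-SVP in the gas phase. On the far side stands a reaction energy of -37.5 kcal/mol in electronic energy between the separate, relaxed molecules of the two sides at B3LYP-D3(BJ)/def2-SVP in the gas phase.

What do the other two levels make of this saddle point? Each is a single point on the structures already optimised. With the basis set kept, the second level yields a barrier of 10.4 kcal/mol in electronic energy above the separated molecules at PBE0-D3(BJ)/def2-SVP//B3LYP-D3(BJ)/def2-SVP in the gas phase. As for the shift, going from B3LYP-D3(BJ)/def2-SVP to PBE0-D3(BJ)/def2-SVP//B3LYP-D3(BJ)/def2-SVP, in electronic energy in the gas phase, lowers the barrier, counted from the separated molecules, by 1.6 kcal/mol. Its value for the whole step is a reaction energy of -46.8 kcal/mol in electronic energy between the separate, relaxed molecules of the two sides at PBE0-D3(BJ)/def2-SVP//B3LYP-D3(BJ)/def2-SVP in the gas phase.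

The third level differs in both its parts, and here the saddle point has a barrier of 19.1 kcal/mol in electronic energy above the separated molecules at ωB97X-D/6-311+G(d,p)//B3LYP-D3(BJ)/def2-SVP in the gas phase. Against the geometry's own level, going from B3LYP-D3(BJ)/def2-SVP to ωB97X-D/6-311+G(d,p)//B3LYP-D3(BJ)/def2-SVP, in electronic energy in the gas phase, raises the barrier, counted from the separated molecules, by 7.1 kcal/mol. The step as a whole comes out with a reaction energy of -39.7 kcal/mol in electronic energy between the separate, relaxed molecules of the two sides at ωB97X-D/6-311+G(d,p)//B3LYP-D3(BJ)/def2-SVP in the gas phase.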